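Take `N[c:4]1[cH:3][n:9][cH:7][n:1]1N>>N/[C:4]([CH:3]1[N:9]=[CH:7]1)=[N:1]\N`: here the bond C7-C3 has to be made and the bond N1-C7 has to be broken. In this step a carbon-carbon bond forms, an aromatic carbon-nitrogen bond breaks, two aromatic carbon-nitrogen bonds become double bonds, an aromatic carbon-carbon bond becomes a single bond and an aromatic carbon-nitrogen bond becomes a single bond; the steps of its class, steps that start from one molecule, taken from two public data sets and computed anew, all share this pattern of bonds between the same elements. For the class it counts which bonds change and which of them share an atom, nothing else in the molecule; no member has more than 9 non-hydrogen atoms.

What is the starting molecule? It is a diaminoimidazole, a five-membered ring that runs C4, C3, N9, C7, N1 and back to C4. What sits on those ring atoms? C4 carries one amino group and N1 carries the other, C3 and C7 each carry one hydrogen, and N9 carries nothing beyond its two ring neighbours. Now look at the ends of the new bond. C3 and C7 are both joined to N9, so C7-C3 closes across that nitrogen. N1-C7 breaks, and with it the five-membered ring opens. What happens to the remaining ring bonds? C4-C3 drops to a single bond, and C3-N9 drops to a single bond. N1-C4 rises to a double bond, and C7-N9 rises to a double bond. What is new in the product? It has a three-membered ring of C3, N9 and C7. C3 now bears its hydrogen and C4 beside its two ring bonds, and C7 bears one hydrogen. C4 stands outside the ring with its amino group, and N1, now in an open chain, bears only C4 and its amino group.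

In this class one molecule passes through the saddle point; level, geometries and harmonic frequencies: B3LYP-D3(BJ)/def2-SVP; an ideal gas, 298.15 K, 1 atm; barriers count from the minimum at the reactant end of the path. From electronic to Gibbs free energy a barrier adds three changes: zero-point energy, thermal enthalpy, and entropy times minus the temperature. This step's barrier: 96.5 kcal/mol in electronic energy, 92.3 kcal/mol in free energy; the correction is -4.2 kcal/mol. Taken alone the entropy term amounts to -0.6 kcal/mol; with one molecule, translation is kept and rotation nearly so, and what changes is vibration. 51 steps of the class are counted: their median correction is -4.2 kcal/mol, and four of five run from -5.1 kcal/mol to -3.2 kcal/mol; this step's correction lies inside that range. An estimate for a further step of the class: its electronic barrier with 4.2 kcal/mol taken off, give or take 1.0 kcal/mol; at least four counted steps in five bear that out. Checked on this step itself: 92.3 kcal/mol from the rule, 92.3 kcal/mol from the calculation, a distance of 0.0 kcal/mol, inside the margin.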